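`FC(F)(F)[C@@H:5]([CH:9]=[CH2:3])[O:4][C:7]#[N:1]>>FC(F)(F)/[CH:5]=[CH:9]/[CH2:3][N:1]=[C:7]=[O:4]`

`COC[C@H:5]([CH:9]=[CH2:3])[O:4][C:7]#[N:1]>>COC/[CH:5]=[CH:9]/[CH2:3][N:1]=[C:7]=[O:4]`

One class holds both reactions shown: taken from left to right as drawn, either one is a [3,3]-sigmatropic rearrangement of an allylic cyanate or thiocyanate to an isocyanate or isothiocyanate.

In the trifluoromethyl member and the methoxymethyl member alike, the labelled atoms are the same six, and one molecule stands on each side of the arrow. On the left-hand side, C5 carries O4 and the vinyl group, in which C9 is double-bonded to the terminal carbon C3; O4 is bonded to the cyano carbon C7, and C7 is triply bonded to N1. On the right-hand side stands an isocyanate: C3 is now a methylene carbon bonded to N1, N1 is double-bonded to C7, and C7 is double-bonded to O4. The new bond is N1-C3, and O4-C5 is lost. C7-O4 rises to a double bond, and C5-C9 rises to a double bond. C9-C3 drops to a single bond, and N1-C7, triple on the left-hand side, is double on the right-hand side. The one group that is changed sits on C5: a trifluoromethyl group in the trifluoromethyl member, a methoxymethyl group in the methoxymethyl member. On both sides the group stands on an atom whose bonds change: on the left-hand side C5 holds O4, and on the right-hand side C5 is the alkene carbon double-bonded to C9.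

Reaction energies are ranked with their signs, the more negative being the lower, and not ranked at 1.0 kcal/mol or less apart; structures are not part of the comparison: reactants and products are those optimised at B3LYP-D3(BJ)/def2-SVP for both levels; for both members the reaction energy is taken between the reactant and the product, each at its lowest located minimum, right-hand side less left-hand side; gas phase and electronic energy are common to the four reaction energies. For the reaction energy at M06-2X/def2-TZVP the calculation returns -29.9 kcal/mol for the trifluoromethyl member and -25.6 kcal/mol for the methoxymethyl member; the trifluoromethyl member's reaction energy is the lower of the two, by 4.3 kcal/mol. The trifluoromethyl member's reaction energy at ωB97M-V/def2-TZVP amounts to -30.6 kcal/mol, the methoxymethyl member's to -25.9 kcal/mol, so that the trifluoromethyl member lies 4.7 kcal/mol lower. The difference, the methoxymethyl member's reaction energy less the trifluoromethyl member's, is what a formal exchange would cost or give: the methoxymethyl member's reaction forwards together with the trifluoromethyl member's backwards. The step from M06-2X/def2-TZVP to ωB97M-V/def2-TZVP changes the reaction energy of the trifluoromethyl member by -0.7 kcal/mol and that of the methoxymethyl member by -0.3 kcal/mol; that takes the difference from +4.3 kcal/mol to +4.7 kcal/mol: a change of 0.4 kcal/mol. In this class, where 212 pairs of 155 reactions are counted, this change of level shifts a reaction energy by 1.6 kcal/mol and the difference within a pair by 0.4 kcal/mol, median sizes; in eight pairs out of ten the difference changes by at most 0.7 kcal/mol; ranking is possible at M06-2X/def2-TZVP for 150 pairs: at ωB97M-V/def2-TZVP the ranking comes out the same in 143, opposite in none, too close to call in 7; this pair was itself counted for the class. For one more pair from the class, the difference at M06-2X/def2-TZVP serves as the estimate at ωB97M-V/def2-TZVP, to within 0.7 kcal/mol eight times out of ten; the lower member stays the lower in 143 of 150 pairs that can be ranked; single reaction energies are shifted at least twice as much, 1.6 kcal/mol against 0.4 kcal/mol in the median; the 0.7 kcal/mol reflects how the differences scatter, not how accurate either level is. Held against that rule, this pair's difference changes by 0.4 kcal/mol, within the rule's 0.7 kcal/mol; at M06-2X/def2-TZVP as at ωB97M-V/def2-TZVP, the lower reaction energy belongs to the trifluoromethyl member.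

How often such an estimate holds was counted on some computed cases of the class; for further cases it may hold less often.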